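A: Here are the bonds to be made and broken, labelled on the atoms: `C[C@H:4]1[CH:6]=[C:7](CC#N)[CH2:1][S:9]1(=O)=O>>C/[CH:4]=[CH:6]/[C:7](CC#N)=[CH2:1].O=[S:9]=O`. C4-S9 breaks and C1-S9 breaks. C4-C6 rises to a double bond, C7-C1 rises to a double bond, and C6-C7 drops to a single bond.

B: What does the reactant look like as drawn?

A: A five-membered ring. A methyl group stands on C4 and a cyanomethyl group on C7. C4 is a stereocentre in the reactant and none in the diene.

B: So sulfur leaves with both its oxygens, and no atom gains a new partner?

A: Yes. The step drawn here, read from left to right, is a cheletropic loss of sulfur dioxide from a 3-sulfolene to a diene.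

B: How high is the saddle point, then? Is that one number, or does it shift with the kind of energy, with the method, with the surroundings?

A: We need a convention before any number. Unless something else is named, an energy here is an electronic energy at ωB97M-V/def2-TZVP on geometries from B3LYP-D3(BJ)/def2-SVP in the gas phase, and a barrier is counted from the reactant at its lowest located minimum. On that footing the step has a barrier of 32.7 kcal/mol in electronic energy above the reactant at its lowest located minimum at ωB97M-V/def2-TZVP//B3LYP-D3(BJ)/def2-SVP in the gas phase.

B: Now add zero-point energy.

A: The step then shows a barrier of 30.6 kcal/mol in electronic energy with zero-point energy above the reactant at its lowest located minimum at ωB97M-V/def2-TZVP//B3LYP-D3(BJ)/def2-SVP in the gas phase.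

B: Enthalpy?

A: Here the calculation places a barrier of 31.0 kcal/mol in enthalpy above the reactant at its lowest located minimum at ωB97M-V/def2-TZVP//B3LYP-D3(BJ)/def2-SVP in the gas phase.

B: Free energy, with every mode harmonic?

A: That step carries a barrier of 29.8 kcal/mol in free energy (harmonic, 1 atm) above the reactant at its lowest located minimum at ωB97M-V/def2-TZVP//B3LYP-D3(BJ)/def2-SVP in the gas phase.

B: And with the other standard state?

A: We find a barrier of 29.8 kcal/mol in free energy (harmonic, 1 M) above the reactant at its lowest located minimum at ωB97M-V/def2-TZVP//B3LYP-D3(BJ)/def2-SVP in the gas phase.

B: What about the soft vibrations?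

A: The treatment of low modes after Grimme places each vibration's entropy between that of a harmonic oscillator and that of a free rotor, the softer the vibration the closer to the rotor, while zero-point energy and enthalpy stay harmonic. It brings a barrier of 30.0 kcal/mol in free energy (low modes after Grimme, 1 atm) above the reactant at its lowest located minimum at ωB97M-V/def2-TZVP//B3LYP-D3(BJ)/def2-SVP in the gas phase.

B: Same treatment, other standard state?

A: The step has a barrier of 30.0 kcal/mol in free energy (low modes after Grimme, 1 M) above the reactant at its lowest located minimum at ωB97M-V/def2-TZVP//B3LYP-D3(BJ)/def2-SVP in the gas phase.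

B: Now keep the geometries and change the method.

A: On the geometries optimised at B3LYP-D3(BJ)/def2-SVP, the saddle point's and those of the minima on both sides, the barrier in electronic energy above the reactant at its lowest located minimum in the gas phase comes to 19.3 kcal/mol at B3LYP-D3(BJ)/def2-SVP, 23.7 kcal/mol at B3LYP-D3(BJ)/def2-TZVP, 27.7 kcal/mol at M06-2X/6-311+G(d,p), 28.2 kcal/mol at ωB97X-D/6-311+G(d,p) and 32.7 kcal/mol at ωB97M-V/def2-TZVP.

B: And each one beside the method of the geometries?

A: Taking them in turn, set against B3LYP-D3(BJ)/def2-SVP, B3LYP-D3(BJ)/def2-TZVP//B3LYP-D3(BJ)/def2-SVP raises the barrier, counted from the reactant at its lowest located minimum, by 4.3 kcal/mol, both in electronic energy in the gas phase. Next, set against B3LYP-D3(BJ)/def2-SVP, M06-2X/6-311+G(d,p)//B3LYP-D3(BJ)/def2-SVP raises the barrier, counted from the reactant at its lowest located minimum, by 8.3 kcal/mol, both in electronic energy in the gas phase. Then, set against B3LYP-D3(BJ)/def2-SVP, ωB97X-D/6-311+G(d,p)//B3LYP-D3(BJ)/def2-SVP raises the barrier, counted from the reactant at its lowest located minimum, by 8.9 kcal/mol, both in electronic energy in the gas phase.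

B: What happens once a continuum surrounds the molecule?

A: For one model, going from the gas phase to a conductor-like polarizable continuum model of toluene at B3LYP-D3(BJ)/def2-SVP, in electronic energy, moves the barrier, counted from the reactant at its lowest located minimum, by 0.6 kcal/mol, which counts as about the same. For the second, going from the gas phase to the SMD (solvation model based on density) continuum model of toluene at B3LYP-D3(BJ)/def2-SVP, in electronic energy, moves the barrier, counted from the reactant at its lowest located minimum, by 0.5 kcal/mol, which counts as about the same.

B: And where does the step lead, with the diene and sulfur dioxide at the far end?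

A: The path closes with a reaction energy of 1.6 kcal/mol in electronic energy between the minima at the two ends of the path at B3LYP-D3(BJ)/def2-SVP in the gas phase. Beside it stands a reaction energy of 14.1 kcal/mol in electronic energy between the minima at the two ends of the path at ωB97M-V/def2-TZVP//B3LYP-D3(BJ)/def2-SVP in the gas phase.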